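What changes at the reacting atoms of `C=CC[N+:2](=[CH2:5])[O-:4].C[C:7]#[C:1]C=O>>C=CC[N:2]1[CH2:5][C:7](C)=[C:1](C=O)[O:4]1`, and what does the barrier of this step tell about a further reaction of its class?

The ring of atoms in which the bonds change, counted at the saddle point, has five members: C5, N2, O4, C1 and C7. As drawn, from left to right, this step is a 1,3-dipolar cycloaddition of a nitrone to an alkyne.

The nitrone is `C=CC[N+:2](=[CH2:5])[O-:4]`. Its nitrogen N2 carries a formal positive charge and three substituents: a double bond to the methylene carbon C5, a single bond to O4, which carries a formal negative charge, and a three-carbon chain that ends in a terminal carbon-carbon double bond. The alkyne is `C[C:7]#[C:1]C=O`, a chain of four carbons with the triple bond C7-C1 in its middle. C7 bears a methyl group and C1 bears an aldehyde group.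

Two bonds form, and each joins the nitrone to the alkyne. The methylene carbon C5 bonds to C7, the methyl-bearing end of the triple bond, and C5-C7 is a new bond. O4 bonds to C1, the aldehyde-bearing end, and O4-C1 is a new bond. In the same step C5-N2 drops to a single bond and C7-C1 drops to a double bond. The terminal double bond of the chain on N2 and the aldehyde group are drawn alike on both sides of the reaction.

The product `C=CC[N:2]1[CH2:5][C:7](C)=[C:1](C=O)[O:4]1` is neutral as drawn and holds one new five-membered ring, in which N2 and O4 are neighbours and C7-C1 is the one double bond of the ring.

Counted from the separated molecules; in this class two molecules meet at the saddle point; all at B3LYP-D3(BJ)/def2-SVP in the gas phase, the geometries and harmonic frequencies too. Zero-point energy is what a molecule's vibrations keep at absolute zero; a barrier takes in its change from starting point to saddle point. 3.0 kcal/mol in electronic energy, 4.8 kcal/mol with zero-point energy: a correction of +1.8 kcal/mol. Over 203 counted reactions of the class: a median of +1.1 kcal/mol, +0.8 kcal/mol to +1.4 kcal/mol for four in five. A margin of 0.3 kcal/mol around the electronic barrier plus 1.1 kcal/mol took in at least four in five of these reactions: keep it for a further reaction. For this reaction the sum is 4.1 kcal/mol, the computed barrier 4.8 kcal/mol: a gap of 0.7 kcal/mol, outside the margin. On the same geometries the more reliable ωB97M-V/def2-TZVP gives this step an electronic barrier of 10.4 kcal/mol.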